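Look at the step as drawn: `C[Si](C)(C)[C:8](=[CH2:5])[CH2:7][O:9][C:1](C(F)(F)F)=[NH:3]>>C[Si](C)(C)[C:8]([CH2:5][NH:3][C:1](C(F)(F)F)=[O:9])=[CH2:7]`. What sits at the reacting atoms? C1 carries a trifluoromethyl group, and C8 carries a trimethylsilyl group.

The step drawn here, read from left to right, is a [3,3]-sigmatropic rearrangement of an allylic imidate to an amide (the Overman type).

What is the starting molecule? You can walk along a chain of six atoms. The terminal methylene C5 is double-bonded to C8, and C8 is singly bonded to the methylene C7. C7 is bonded to O9, O9 to C1, and C1 is double-bonded to N3, which bears one hydrogen. Which bonds change? N3-C5 forms and O9-C7 breaks. C1-O9 rises to a double bond, and so does C7-C8. N3-C1 drops to a single bond, and so does C8-C5. What do the reacting atoms look like at the saddle point? They form a ring of six atoms, a chair. And what do you get in the product? An amide whose nitrogen N3 links C1 and C5, with C1 as its carbonyl carbon and C7 as the terminal methylene on C8.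

Both barriers count from the reactant at its lowest located minimum, at B3LYP-D3(BJ)/def2-SVP in the gas phase, with geometries and harmonic frequencies of that level; in this class one molecule passes through the saddle point. To the electronic barrier is added the change in zero-point energy, the energy that a molecule's vibrations keep even at absolute zero. With zero-point energy the barrier of this step reads 28.3 kcal/mol, in electronic energy 29.5 kcal/mol: they differ by the correction, -1.2 kcal/mol. 226 of this class's steps give a median correction of -1.2 kcal/mol; their middle four fifths span -1.7 kcal/mol to -0.9 kcal/mol; the step told here lies inside that range. The rule to carry over: electronic barrier less 1.2 kcal/mol gives the barrier with zero-point energy, within 0.5 kcal/mol for at least four in five counted steps. Here: 29.5 kcal/mol less 1.2 kcal/mol leaves 28.3 kcal/mol, against 28.3 kcal/mol computed: 0.0 kcal/mol apart, inside the margin.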